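How high is the barrier of this step, when several different numbers can all be quoted for it?

Begin with the drawing: `[BH3-:6][NH3+:8].N#Cc1cccc([CH:4]=[O:3])c1>>[BH2:6][NH2:8].N#Cc1cccc([CH2:4][OH:3])c1`. On the left, B6 carries H6 and is bonded to N8, which carries H8. In the other partner, a cyano group and the aldehyde group of C4 and O3 sit meta to each other on a benzene ring. The H8-N8 and B6-H6 bonds break, the H8-O3 and H6-C4 bonds form, and C4-O3 drops to a single bond. The step drawn here, read from left to right, is a transfer of two hydrogens from an amine borane to a carbonyl group.

From these structures alone, what would one look for? The forecaster reasoned that H6 should reach C4 as a hydride-like hydrogen and that H8 should reach O3 as a proton. It thought that the cyano group would make C4 more electrophilic and would help the hydride transfer. It expected conjugation with the ring to raise the barrier slightly. The forecaster reasoned that the boron-hydrogen and nitrogen-hydrogen bonds would have to weaken at once. For the overall change, the forecaster thought that the amine borane side should be roughly thermoneutral, and it reasoned that turning the aldehyde into the alcohol would be substantially downhill. The whole step should then be clearly exothermic.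

Now for the convention: the level is ωB97M-V/def2-TZVP//B3LYP-D3(BJ)/def2-SVP in the gas phase and the energies are given in electronic energy, unless something else is named; a barrier is counted from the separated molecules. The calculation gives a 5.2 kcal/mol barrier in electronic energy above the separated molecules at ωB97M-V/def2-TZVP//B3LYP-D3(BJ)/def2-SVP in the gas phase. The blind forecast of 23.0 kcal/mol for the barrier in electronic energy above the separated molecules at ωB97M-V/def2-TZVP//B3LYP-D3(BJ)/def2-SVP in the gas phase came out 17.8 kcal/mol too high.

That figure is the bottom of a ladder, and each rung is the same saddle point described another way. The first rung brings a 4.4 kcal/mol barrier in electronic energy with zero-point energy above the separated molecules at ωB97M-V/def2-TZVP//B3LYP-D3(BJ)/def2-SVP in the gas phase. Next comes a 3.5 kcal/mol barrier in enthalpy above the separated molecules at ωB97M-V/def2-TZVP//B3LYP-D3(BJ)/def2-SVP in the gas phase. The rung after that holds a 15.2 kcal/mol barrier in free energy (harmonic, 1 atm) above the separated molecules at ωB97M-V/def2-TZVP//B3LYP-D3(BJ)/def2-SVP in the gas phase. Beside it stands a 16.1 kcal/mol barrier in free energy (low modes after Grimme, 1 atm) above the separated molecules at ωB97M-V/def2-TZVP//B3LYP-D3(BJ)/def2-SVP in the gas phase.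

The standard state says at which reference concentration each species is counted, and for dissolved species that is the molar scale, not a gas pressure. Changing that reference brings a 13.3 kcal/mol barrier in free energy (harmonic, 1 M) above the separated molecules at ωB97M-V/def2-TZVP//B3LYP-D3(BJ)/def2-SVP in the gas phase. Its partner on the ladder is a 14.2 kcal/mol barrier in free energy (low modes after Grimme, 1 M) above the separated molecules at ωB97M-V/def2-TZVP//B3LYP-D3(BJ)/def2-SVP in the gas phase.

So far every count began at one starting point. A second starting point is open. The climb from there comes out as a 14.9 kcal/mol barrier in electronic energy above the complex of the two partners at ωB97M-V/def2-TZVP//B3LYP-D3(BJ)/def2-SVP in the gas phase. The top rung of the ladder, from that same start, is a 14.2 kcal/mol barrier in free energy (low modes after Grimme, 1 M) above the complex of the two partners at ωB97M-V/def2-TZVP//B3LYP-D3(BJ)/def2-SVP in the gas phase.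

Where does the step lead? The calculation arrives at a reaction energy in electronic energy between the separate, relaxed molecules of the two sides at ωB97M-V/def2-TZVP//B3LYP-D3(BJ)/def2-SVP in the gas phase that comes to -21.8 kcal/mol. The blind forecast of -20.0 kcal/mol for the reaction energy in electronic energy between the separate, relaxed molecules of the two sides at ωB97M-V/def2-TZVP//B3LYP-D3(BJ)/def2-SVP in the gas phase came out 1.8 kcal/mol too high, which counts as a hit. A second count of the change is a reaction energy in electronic energy between the minima at the two ends of the path at ωB97M-V/def2-TZVP//B3LYP-D3(BJ)/def2-SVP in the gas phase that comes to -17.2 kcal/mol. Its counterpart is a reaction energy in electronic energy between the minima at the two ends of the path at B3LYP-D3(BJ)/def2-SVP in the gas phase that comes to -13.8 kcal/mol.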